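`n1c(-c2c(ccc(c2)C(F)(F)F)O[CH2:8][C:1]([O:4][C:7](C)=[O:9])(C)C)ncc2c(nn(C[C@H]3CCCO3)c21)C(C)(C)C`

To the forecaster, the first thought on seeing the structures was of the acetate group and the hydrogen H8 on C8. The reaction as drawn is `n1c(-c2c(ccc(c2)C(F)(F)F)O[CH2:8][C:1]([O:4][C:7](C)=[O:9])(C)C)ncc2c(nn(C[C@H]3CCCO3)c21)C(C)(C)C>>[C:7](C)([OH:9])=[O:4].CC(C)(c1nn(C[C@H]2CCCO2)c2c1cnc(n2)-c1cc(ccc1O[CH:8]=[C:1](C)C)C(F)(F)F)C`. In kind, the step is a loss of acetic acid from an acetate.

In the reactant, O4 links C7 to C1, and O9 is the carbonyl oxygen on C7. C1 bears two methyl groups, and C8 bears H8 and the aryl ether oxygen. Three bonds are drawn as changing: O9-H8 forms, while O4-C1 and C8-H8 break. In the drawn products C7-O4 turns into a double bond, C7-O9 turns into a single bond, and C1-C8 turns into a double bond.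

The forecaster expected O9 to take H8 from C8 as O4-C1 breaks. It reasoned that the carbon-oxygen bond should break well ahead of the proton transfer. The forecaster pictured a transition state like an ion pair of an acetate and a cation at C1. It argued that the two methyl groups on C1 would stabilise that charge. That should favour extensive stretching of O4-C1 and should lower the barrier. The aryloxy group on C8 should work against this by withdrawing electron density from the cationic centre. The forecaster thought that the trifluoromethyl group and the heteroaryl ring would strengthen that withdrawal and raise the barrier slightly. It reasoned that a more acidic H8 and conjugation of the forming double bond with the ether oxygen would offset part of that penalty. The forecaster assumed that entropy would change little. It judged the barrier by comparison with simple tertiary acetates. The forecaster reasoned that the cationic character would be large but tempered by the aryloxy group, so O4-C1 should be strongly stretched. The C8-H8 bond should be only moderately stretched.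

The origin of both energies and geometries is a neural network potential, OrbMol v2. The potential mimics ωB97M-V with def2-TZVPD. A small network taught on similar steps at the potential's target DFT level corrected each electronic energy. Gas-phase free energy (low modes treated after Grimme, 298 K, 1 atm) is meant, counted from the reactant-side minimum. For the step as drawn the calculation arrives at a barrier of 41.9 kcal/mol. The blind guess of 40.0 kcal/mol for the barrier was 1.9 kcal/mol too low. The step as a whole carries a 2.9 kcal/mol reaction energy between the minima at either end, with the products together as one complex. The barrier belongs to one initial conformer.

GFN2-xTB yielded the bond orders, of Wiberg's kind. The acetate carbon C7 carries a bond order of 1.40 for C7-O9 at the saddle and a bond order of 1.51 for C7-O4. Between the two carbons of the drawn double bond stands a bond order of 1.31 for C1-C8. The optimised saddle point has an O9-H8 length of 1.35 Å in the transition structure and a bond order of 0.32 for O9-H8. For comparison the computation yields O9-H8 measuring 0.99 Å at the end of the path.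

The bond to the acetate comes next. The calculation sets O4-C1 measuring 1.45 Å at the path's reactant end beside O4-C1 at 2.14 Å in the transition state. The forecast of 2.30 Å for O4-C1 ended up 0.16 Å too long. This bond carries a bond order of 0.25 for O4-C1.

The remaining bond is the one from carbon to H8. C8-H8 shows a bond order of 0.50 for C8-H8. Its two lengths are C8-H8 measuring 1.09 Å at the path's reactant end and C8-H8 measuring 1.28 Å in the transition state. The guess of 1.27 Å for C8-H8 came out 0.01 Å too short. The drawing leaves out a hydrogen bond from the former H8 to a ring nitrogen, present at the end. The thermal terms come from the potential without the correction.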